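`Cl[C:6]#[N+:5][N-:9]c1ccccc1.COCC[C:4]#[CH:7]>>COCC[c:4]1[n:9](-c2ccccc2)[n:5][c:6](Cl)[cH:7]1`

`Cl[C:6]#[N+:5][N-:9]c1ccccc1.COC(=O)OC[C:4]#[CH:7]>>COC(=O)OC[c:4]1[n:9](-c2ccccc2)[n:5][c:6](Cl)[cH:7]1`

One class holds both reactions shown: taken from left to right as drawn, either one is a 1,3-dipolar cycloaddition of a nitrile imine to an alkyne.

Both the methoxymethyl member and the methoxycarbonyloxy member start from the same nitrile imine: a chain of three atoms with chlorine on C6, a triple bond C6-N5, a positive charge on N5 and a negative charge on N9, which carries the phenyl group. The second molecule on the left-hand side is in each case a terminal alkyne, with a hydrogen on C7 and a methylene carbon on C4. The right-hand side holds one molecule, built on a five-membered ring of C4, N9, N5, C6 and C7. The new bonds in it are C6-C7 and N9-C4. The triple bonds C6-N5 and C7-C4 of the left-hand side are gone as triple bonds and stand as ring bonds on the right, and the formal charges on N5 and N9 are gone too. Nothing splits off.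

The one change from member to member is the group on that methylene carbon. In the methoxymethyl member it is a methoxymethyl group, attached through its carbon. In the methoxycarbonyloxy member it is a methoxycarbonyloxy group, attached through an oxygen that leads to a carbonyl carbon and a methoxy group. On the left-hand side this group stands one carbon away from C4, with the methylene carbon between them. On the right-hand side it keeps that place, the methylene carbon now being a substituent on the ring at C4.

The reaction energies compared are electronic ones, for the gas phase; structures are not part of the comparison: reactants and products are those optimised at B3LYP-D3(BJ)/def2-SVP for both levels; one definition serves both members: right-hand side less left-hand side, taken between the separate, relaxed molecules of the two sides; two reaction energies within 1.0 kcal/mol of each other are too close to call; otherwise the more negative one is named as the lower.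

For the reaction energy at B3LYP-D3(BJ)/def2-SVP the calculation returns -114.2 kcal/mol for the methoxymethyl member and -117.0 kcal/mol for the methoxycarbonyloxy member; the methoxycarbonyloxy member's reaction energy is the lower of the two, by 2.8 kcal/mol.

Taken at ωB97M-V/def2-TZVP, the reaction energy is -116.9 kcal/mol in the methoxymethyl member's case and -119.7 kcal/mol in the methoxycarbonyloxy member's; the two differ by 2.8 kcal/mol, with the methoxycarbonyloxy member the lower.

The difference, the methoxycarbonyloxy member's reaction energy less the methoxymethyl member's, is itself a reaction energy: that of a formal exchange, the methoxycarbonyloxy member's reaction run forwards and the methoxymethyl member's run backwards.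

The step from B3LYP-D3(BJ)/def2-SVP to ωB97M-V/def2-TZVP changes the reaction energy of the methoxymethyl member by -2.7 kcal/mol and that of the methoxycarbonyloxy member by -2.7 kcal/mol; the difference is -2.8 kcal/mol both times: unchanged to the tenth.

For this class the count runs over 190 pairs, which draw on 199 reactions: the median shift of a reaction energy is 2.0 kcal/mol in size, the median change of a difference 0.4 kcal/mol; eight in ten differences change by 1.1 kcal/mol or less; ranking is possible at B3LYP-D3(BJ)/def2-SVP for 136 pairs: at ωB97M-V/def2-TZVP the ranking comes out the same in 126, opposite in none, too close to call in 10; this pair was itself counted for the class.

If a pair is a new one of this class, take the difference as it stands at B3LYP-D3(BJ)/def2-SVP and use that value at ωB97M-V/def2-TZVP: eight pairs out of ten stay within 1.1 kcal/mol; of the 136 ranked pairs the ranking survives in 126; a difference changes by 0.4 kcal/mol in the median, a reaction energy on its own shifts by 2.0 kcal/mol: at least twice as much; the counts compare one setting with the other and give no verdict on either level.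

The rule holds exactly here: the difference is the same to the tenth at both settings; the methoxycarbonyloxy member stays the lower member, at B3LYP-D3(BJ)/def2-SVP and at ωB97M-V/def2-TZVP.

How often such an estimate holds was counted on some computed cases of the class; for further cases it may hold less often.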